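The question is how high the barrier of the step below stands, how long the two bonds that form and break are at the transition state, and whether that state is early.

The forecaster could see the structures, the bonds that change, the level and the medium, and it could see no number of the calculation. The reaction as drawn is `C[Se@:2]([CH2:7][C:3](c1ccc([N+](=O)[O-])cc1)=[CH2:4])=[O:5]>>C[Se:2][O:5][CH2:4][C:3](c1ccc([N+](=O)[O-])cc1)=[CH2:7]`. On the left, Se2 carries a methyl group, the doubly bonded O5 and the methylene carbon C7. C7 is joined to C3, and C3 carries the nitrophenyl group and a double bond to the methylene end C4. In the product, O5 is bonded to Se2 and to C4, and C3 is doubly bonded to C7, with the nitrophenyl group still on C3. Selenium keeps its methyl group throughout. Going from left to right, the C4-O5 bond forms and the C7-Se2 bond breaks. C3-C7 rises to a double bond, C4-C3 drops to a single bond, and Se2-O5 drops to a single bond. The atoms Se2, O5, C4, C3 and C7 make up the ring of five atoms at the transition state.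

As drawn, from left to right, this step is a [2,3]-sigmatropic rearrangement of an allylic sulfoxide or selenoxide (the Mislow-Evans type).

The forecaster pictured one cyclic transition state with no ions or radicals in it. The forecaster reasoned that the weak carbon-selenium bond and the nucleophilic oxygen on selenium should both favour the step. The forecaster thought that the nitrophenyl group on C3 would trim the barrier slightly. The forecaster argued that trading a weak carbon-selenium bond for a strong carbon-oxygen bond should make the rearrangement exothermic. It concluded that the transition state should be displaced toward the reactant. The breaking bond was expected to be moderately stretched, and the forming contact was expected to be still long. The forecaster judged the transition state to be early. It also guessed a figure for the barrier and a figure for each of the two distances.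

The answer starts with the geometry of the saddle point, which has a single imaginary frequency of 291i cm-1. The path runs in one stage.

For the breaking bond, the optimised reactant has a C7-Se2 distance of 2.04 Å at the reactant end of the path, and the saddle point has a C7-Se2 distance of 2.44 Å at the transition state. The forecast of 2.35 Å for C7-Se2 came out 0.09 Å too short, which counts as a hit.

The forming bond is the second distance to read: the saddle point has a C4-O5 distance of 2.09 Å, and the path ends with a C4-O5 distance of 1.43 Å at the product end of the path. The blind forecast of 2.20 Å for C4-O5 at the transition state came out 0.11 Å too long, which counts as a hit. Of the stretching of the two forming and breaking bonds in the imaginary mode, C4-O5 makes up 76%.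

The electrons come into the answer now. By bond order is meant the Wiberg bond order in the IAO basis, by charge the IAO charge, at B3LYP-D3(BJ)/def2-SVP. Selenium appears in the reactant as Se2 with a charge of 1.08 e at the reactant end of the path and at the saddle point as Se2 with a charge of 0.79 e at the transition state. Its oxygen partner appears in the reactant as O5 with a charge of -0.85 e at the reactant end of the path and at the saddle point as O5 with a charge of -0.72 e at the transition state.

Inside the ring, the calculation finds C4-O5 with a bond order of 0.34 and C7-Se2 with a bond order of 0.47. The remaining ring bonds stand as C3-C7 with a bond order of 1.34, C4-C3 with a bond order of 1.46 and Se2-O5 with a bond order of 1.16. For the position of the transition state along the path, C4-O5 has covered 33% of the way to its product bond order, and C7-Se2 has covered 40% of the way to its product bond order. The two forming and breaking bonds have made 37% of their change in bond order on average, with a synchronicity of 0.90 at the transition state. The blind forecast that the transition state would be early holds: this is an early transition state.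

The energies complete the answer. The level is ωB97M-V/def2-TZVP//B3LYP-D3(BJ)/def2-SVP in the gas phase, the energies are given in electronic energy and a barrier is counted from the minimum at the reactant end of the path, unless something else is named. The step as a whole comes with a reaction energy that comes to -15.5 kcal/mol between the minima at the two ends of the path, in electronic energy at ωB97M-V/def2-TZVP//B3LYP-D3(BJ)/def2-SVP in the gas phase. For the climb itself, on the geometries optimised at B3LYP-D3(BJ)/def2-SVP, the saddle point's and those of the minima on both sides, the barrier in electronic energy above the minimum at the reactant end of the path in the gas phase comes to 7.1 kcal/mol at B3LYP-D3(BJ)/def2-SVP, 9.2 kcal/mol at PBE0-D3(BJ)/def2-SVP, 11.9 kcal/mol at PBE0-D3(BJ)/def2-TZVP, 12.6 kcal/mol at ωB97X-D/def2-SVP and 14.4 kcal/mol at ωB97M-V/def2-TZVP. The blind forecast of 13.0 kcal/mol for the barrier in electronic energy above the minimum at the reactant end of the path at ωB97M-V/def2-TZVP//B3LYP-D3(BJ)/def2-SVP in the gas phase came out 1.4 kcal/mol too low, which counts as a hit.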